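I start with the drawing: `CO[c:9]1[cH:6][cH:3]o[cH:1]1.C/[N:7]=[CH:8]/C1CC1>>CO[C:9]1=[CH:6][C@@H:3]2O[C@H:1]1[N:7](C)[C@H:8]2C1CC1`. The methoxy group sits on C9, and C9 is bonded to C1. C1 and C3 flank the ring oxygen of the five-membered ring. C8 carries the cyclopropyl group, and N7 carries a methyl group. C3-C8 forms. C1-N7 forms. C8-N7, C1-C9 and C3-C6 drop to single bonds. C6-C9 rises to a double bond. The ring oxygen ends up as a bridge between C1 and C3.

As drawn, from left to right, this step is a hetero-Diels-Alder reaction of a diene with a heterodienophile.

Now I bring in a blind forecast. The forecaster judged this ring a reluctant diene. It reasoned that the ring would give up much of its stabilization on the way to the bridged bicycle. The forecaster thought the carbon-nitrogen double bond a poor partner for that ring. The forecaster assumed the cyclopropyl group would neither help nor block much. It expected a barrier close to that of an unactivated partner adding to this ring. The forecaster reasoned that the reaction energy would balance the two new bonds against the losses. It expected the reaction to run slightly downhill.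

So, how high is the climb? What follows is electronic energy at ωB97M-V/def2-TZVP on geometries from B3LYP-D3(BJ)/def2-SVP in the gas phase, with each barrier counted from the separated molecules, wherever nothing else is named. For this exo path the calculation gives a barrier of 27.6 kcal/mol in electronic energy above the separated molecules at ωB97M-V/def2-TZVP//B3LYP-D3(BJ)/def2-SVP in the gas phase. As to the height of the saddle point, the blind forecast of 28.0 kcal/mol for the barrier in electronic energy above the separated molecules at ωB97M-V/def2-TZVP//B3LYP-D3(BJ)/def2-SVP in the gas phase proved 0.4 kcal/mol too high, which counts as a hit.

Where do I count from? So far my zero is the pair of separated molecules. The two partners also form a complex at the reactant end. Starting from it, I get a barrier of 30.2 kcal/mol in electronic energy above the complex of the two partners at ωB97M-V/def2-TZVP//B3LYP-D3(BJ)/def2-SVP in the gas phase. The gap between the two zeros has a size of its own. Counted from the complex of the two partners the barrier in electronic energy at B3LYP-D3(BJ)/def2-SVP in the gas phase is 4.7 kcal/mol higher than counted from the separated molecules. One caution: in a basis of this size each partner borrows the other's basis functions once the two are close, which lowers the complex and the transition state by a few kcal/mol against the separated molecules (basis-set superposition).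

Now I keep every structure and change the method. With the saddle point and the minima on both sides kept as optimised at B3LYP-D3(BJ)/def2-SVP, the barrier in electronic energy above the separated molecules in the gas phase comes to 24.8 kcal/mol at B3LYP-D3(BJ)/def2-SVP, 34.1 kcal/mol at B3LYP/6-31G(d), 29.5 kcal/mol at B3LYP-D3(BJ)/def2-TZVP, 21.0 kcal/mol at PBE0-D3(BJ)/def2-SVP and 27.6 kcal/mol at ωB97M-V/def2-TZVP. I take the shifts one at a time. From B3LYP-D3(BJ)/def2-SVP to B3LYP/6-31G(d)//B3LYP-D3(BJ)/def2-SVP the barrier, counted from the separated molecules, rises by 9.3 kcal/mol; both barriers are in electronic energy in the gas phase. Next, from B3LYP-D3(BJ)/def2-SVP to B3LYP-D3(BJ)/def2-TZVP//B3LYP-D3(BJ)/def2-SVP the barrier, counted from the separated molecules, rises by 4.7 kcal/mol; both barriers are in electronic energy in the gas phase. Then, from B3LYP-D3(BJ)/def2-SVP to PBE0-D3(BJ)/def2-SVP//B3LYP-D3(BJ)/def2-SVP the barrier, counted from the separated molecules, falls by 3.8 kcal/mol; both barriers are in electronic energy in the gas phase.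

Solvent is my last question. I take the polar one first. The barrier, counted from the separated molecules, rises by 1.4 kcal/mol on the way from the gas phase into a conductor-like polarizable continuum model of acetonitrile, at B3LYP-D3(BJ)/def2-SVP, in electronic energy. Next, the barrier, counted from the separated molecules, rises by 1.1 kcal/mol on the way from the gas phase into the SMD (solvation model based on density) continuum model of acetonitrile, at B3LYP-D3(BJ)/def2-SVP, in electronic energy. I turn to the other solvent. The barrier, counted from the separated molecules, moves by 0.8 kcal/mol on the way from the gas phase into a conductor-like polarizable continuum model of toluene, at B3LYP-D3(BJ)/def2-SVP, in electronic energy: the two values count as about the same. Next, the barrier, counted from the separated molecules, moves by 0.9 kcal/mol on the way from the gas phase into the SMD (solvation model based on density) continuum model of toluene, at B3LYP-D3(BJ)/def2-SVP, in electronic energy: the two values count as about the same.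

Where does the step lead? The path ends with a reaction energy that comes to -4.9 kcal/mol in electronic energy between the minima at the two ends of the path at ωB97M-V/def2-TZVP//B3LYP-D3(BJ)/def2-SVP in the gas phase. The same path shows a reaction energy that comes to 0.9 kcal/mol in electronic energy between the minima at the two ends of the path at B3LYP-D3(BJ)/def2-SVP in the gas phase. The separate molecules show a reaction energy that comes to -8.0 kcal/mol in electronic energy between the separate, relaxed molecules of the two sides at ωB97M-V/def2-TZVP//B3LYP-D3(BJ)/def2-SVP in the gas phase. The blind forecast of -4.0 kcal/mol for the reaction energy in electronic energy between the separate, relaxed molecules of the two sides at ωB97M-V/def2-TZVP//B3LYP-D3(BJ)/def2-SVP in the gas phase proved 4.0 kcal/mol too high.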